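The question: in `C[C:11]1=[CH:10][CH2:7][CH:8]=[C:9](c2ccco2)[CH2:6]1>>C[c:11]1[cH:10][cH:7][cH:8][c:9](-c2ccco2)[cH:6]1.[H][H]`, which bonds change between which named atoms, how high is the barrier, and what is to be allowed for on a next step of the same class?

The reacting carbons are the two ring methylene carbons, C6 and C7. C6 stands between C11, which carries a methyl group, and C9, which carries a furan ring; C7 stands between C10 and C8, each of which bears a hydrogen and no further group. As drawn, from left to right, this step is a loss of dihydrogen from a cyclohexa-1,4-diene to an arene.

The six ring atoms run C6, C11, C10, C7, C8, C9, so C6 and C7 face each other across the ring, with two atoms between them on each side. C10-C11 and C9-C8 are the two double bonds as drawn, and the other four ring bonds are single. C6 holds H6 and one further hydrogen, and C7 holds H7 and one further hydrogen. Two bonds break, H7-C7 and C6-H6, and one forms, H7-H6, joining two hydrogens from opposite carbons of the ring. The four ring bonds C7-C10, C7-C8, C11-C6 and C6-C9 gain double-bond character, and C10-C11 and C9-C8 pass from drawn double bonds into the ring of the arene. All of these changes lie in the six-membered ring; the methyl group and the furan ring have none. New in the product `C[c:11]1[cH:10][cH:7][cH:8][c:9](-c2ccco2)[cH:6]1` is the benzene ring, in which C6 and C7 each bear one hydrogen, and the second product `[H][H]` is dihydrogen.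

Both barriers are electronic energies in the gas phase, counted from the reactant at its lowest located minimum, on geometries from B3LYP-D3(BJ)/def2-SVP. This step's barrier reads 48.1 kcal/mol at B3LYP-D3(BJ)/def2-SVP and 51.9 kcal/mol at ωB97M-V/def2-TZVP, a move by +3.8 kcal/mol. Over 83 steps of the class, computed alike, that change has a median of +3.6 kcal/mol; its middle eight tenths run from +3.2 kcal/mol to +4.0 kcal/mol: this step lies inside that span. What to allow for on a next step of this class computed alike: 0.4 kcal/mol around the barrier at B3LYP-D3(BJ)/def2-SVP with the class's median added, as in eight of ten or more of these steps. This step's own sum, 51.7 kcal/mol, misses its barrier at ωB97M-V/def2-TZVP by 0.2 kcal/mol: within the allowance; taken as it is, the barrier at B3LYP-D3(BJ)/def2-SVP misses that at ωB97M-V/def2-TZVP by 3.8 kcal/mol; this step is itself among the 83 steps counted.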